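In `[H]/N=[CH:3]\[C:8](=O)O.OCC[NH2:1]>>[H]/N=[CH:3]\[NH:1]CCO.O=[CH:8]O`, you have to make H1-C8 and N1-C3, and you have to break N1-H1 and C8-C3. This step is classed by the bonds that change in it: a carbon-hydrogen bond forms, a carbon-nitrogen bond forms, a carbon-carbon bond breaks and a hydrogen-nitrogen bond breaks; the other members are steps that start from two molecules, taken from a public data set and computed anew, that share this pattern. The sorting looks at the changing bonds and at which of them share an atom, at nothing beyond in the molecules; the members hold up to 10 non-hydrogen atoms. What are you looking at? The molecule `[H]/N=[CH:3]\[C:8](=O)O` is a two-carbon acid: C8 is the carboxylic acid carbon, with its carbonyl oxygen and its hydroxyl group, and it is bonded to C3. C3 carries one hydrogen and a double bond to an imine nitrogen, which in turn bears one hydrogen. And what does the partner bring? The molecule `[NH2:1]CCO` is ethanolamine: N1 is a primary amine nitrogen with two hydrogens, H1 among them, and a two-carbon chain leads from it to a hydroxyl group. Which atoms take part in the change? At the saddle point N1, H1, C8 and C3 form a ring of four atoms. What is new in the products? The molecule `[H]/N=[CH:3]\[NH:1]CCO` is a formamidine whose C3 now bears N1 with its hydroxyethyl chain, and `O=[CH:8]O` is formic acid, whose C8 now bears the former H1. Electronic energies in the gas phase, barriers from the separated molecules; both levels on geometries from B3LYP-D3(BJ)/def2-SVP. At B3LYP/def2-SVP this step's barrier is 75.2 kcal/mol, at B3LYP-D3(BJ)/def2-SVP 68.7 kcal/mol: a move by -6.5 kcal/mol. Among the 90 steps of its class computed alike the median move is -6.2 kcal/mol; between -7.7 kcal/mol and -4.5 kcal/mol lie eight of ten: this step lies inside that span. The barrier at B3LYP/def2-SVP with the class's median added came within 1.7 kcal/mol of the barrier at B3LYP-D3(BJ)/def2-SVP in eight of ten or more of these steps: allow for as much on a next step of the class. With nothing added this step's barrier at B3LYP/def2-SVP lies 6.5 kcal/mol from the one at B3LYP-D3(BJ)/def2-SVP; the class's median brings it to 69.0 kcal/mol, which is 0.3 kcal/mol off: within the allowance. This step is itself among the 90 steps counted.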